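`Clc1ccc([C:11](=[CH:6]/[CH:3]=[CH2:7])/[CH:8]=[CH:1]\[CH3:5])cc1`

Let us start with what sits on the chain: C5 is a methyl carbon on C1 and carries H5, C7 is a methylene end on C3, and the chlorophenyl ring hangs on C11, an interior carbon of the seven-carbon chain that runs from C5 to C7. We write the step out on the board: `Clc1ccc([C:11](=[CH:6]/[CH:3]=[CH2:7])/[CH:8]=[CH:1]\[CH3:5])cc1>>Clc1ccc([C:11](/[CH:6]=[CH:3]\[CH3:7])=[CH:8]/[CH:1]=[CH2:5])cc1`. H5 has to leave C5, so H5-C5 breaks and H5-C7 forms. Along the chain, C5-C1, C8-C11 and C6-C3 each rise to a double bond, while C1-C8, C11-C6 and C3-C7 each drop to a single bond.

The step drawn here, read from left to right, is a [1,7]-sigmatropic hydrogen shift.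

The forecaster pictured H5 passing from one face of the triene to the other through a helical transition state. It reasoned that this twisting and the partial breaking of a strong carbon-hydrogen bond would be the cost of the step. It expected delocalization to help pay that cost. The aryl group at the central carbon should lower the barrier slightly. For the two sides, the forecaster reasoned that they had the same constitution. It concluded that they should lie level in energy.

Before we write any energy, we fix our convention: the level is ωB97M-V/def2-TZVP//B3LYP-D3(BJ)/def2-SVP in the gas phase and the energies are given in electronic energy, unless something else is named; a barrier is counted from the reactant at its lowest located minimum. The calculation puts the saddle point at a barrier of 27.2 kcal/mol in electronic energy above the reactant at its lowest located minimum at ωB97M-V/def2-TZVP//B3LYP-D3(BJ)/def2-SVP in the gas phase. The blind forecast of 22.0 kcal/mol for the barrier in electronic energy above the reactant at its lowest located minimum at ωB97M-V/def2-TZVP//B3LYP-D3(BJ)/def2-SVP in the gas phase came out 5.2 kcal/mol too low.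

Now we go through the kinds of energy on the board. First comes zero-point energy, and the climb stands at a barrier of 25.0 kcal/mol in electronic energy with zero-point energy above the reactant at its lowest located minimum at ωB97M-V/def2-TZVP//B3LYP-D3(BJ)/def2-SVP in the gas phase. Going from electronic energy to electronic energy with zero-point energy at B3LYP-D3(BJ)/def2-SVP in the gas phase lowers the barrier, counted from the reactant at its lowest located minimum, by 2.2 kcal/mol. For enthalpy we write down a barrier of 24.0 kcal/mol in enthalpy above the reactant at its lowest located minimum at ωB97M-V/def2-TZVP//B3LYP-D3(BJ)/def2-SVP in the gas phase. Going from electronic energy to enthalpy at B3LYP-D3(BJ)/def2-SVP in the gas phase lowers the barrier, counted from the reactant at its lowest located minimum, by 3.2 kcal/mol. Free energy is next, with a barrier of 27.0 kcal/mol in free energy (harmonic, 1 atm) above the reactant at its lowest located minimum at ωB97M-V/def2-TZVP//B3LYP-D3(BJ)/def2-SVP in the gas phase. Going from electronic energy to free energy (harmonic, 1 atm) at B3LYP-D3(BJ)/def2-SVP in the gas phase moves the barrier, counted from the reactant at its lowest located minimum, by 0.2 kcal/mol, which counts as about the same.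

Grimme's treatment of low modes gives each vibration an entropy between that of a harmonic oscillator and that of a free rotor, the softer the vibration the closer to the rotor, while zero-point energy and enthalpy stay harmonic. With that treatment we note a barrier of 26.7 kcal/mol in free energy (low modes after Grimme, 1 atm) above the reactant at its lowest located minimum at ωB97M-V/def2-TZVP//B3LYP-D3(BJ)/def2-SVP in the gas phase. Last comes the standard state, and we add a barrier of 27.0 kcal/mol in free energy (harmonic, 1 M) above the reactant at its lowest located minimum at ωB97M-V/def2-TZVP//B3LYP-D3(BJ)/def2-SVP in the gas phase and a barrier of 26.7 kcal/mol in free energy (low modes after Grimme, 1 M) above the reactant at its lowest located minimum at ωB97M-V/def2-TZVP//B3LYP-D3(BJ)/def2-SVP in the gas phase.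

Now to where the step leads. We write a 0.0 kcal/mol reaction energy in electronic energy between the minima at the two ends of the path at ωB97M-V/def2-TZVP//B3LYP-D3(BJ)/def2-SVP in the gas phase. We note a 0.0 kcal/mol reaction energy in electronic energy between the minima at the two ends of the path at B3LYP-D3(BJ)/def2-SVP in the gas phase. We also have a 0.0 kcal/mol reaction energy in electronic energy between the separate, relaxed molecules of the two sides at ωB97M-V/def2-TZVP//B3LYP-D3(BJ)/def2-SVP in the gas phase. The blind forecast of 0.0 kcal/mol for the reaction energy in electronic energy between the separate, relaxed molecules of the two sides at ωB97M-V/def2-TZVP//B3LYP-D3(BJ)/def2-SVP in the gas phase came out exactly right, which counts as a hit.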